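`CC[N+:9](=[CH2:8])[O-:6].NC(=O)[CH:4]=[CH2:3]>>CC[N:9]1[CH2:8][CH2:3][C@H:4](C(N)=O)[O:6]1`

`c1ccc([N+:9](=[CH2:8])[O-:6])cc1.NC(=O)[CH:4]=[CH2:3]>>NC(=O)[C@@H:4]1[O:6][N:9](c2ccccc2)[CH2:8][CH2:3]1`

One class holds both reactions shown: taken from left to right as drawn, either one is a 1,3-dipolar cycloaddition of a nitrone to an alkene.

Same in the ethyl member and the phenyl member: the alkene on the left-hand side, with its double bond between C3 and C4 and the carbamoyl group on C4. The left-hand side of each is two separate molecules, the nitrone and that alkene. In the nitrone, C8 is a methylene end double-bonded to N9, and N9 holds O6 by a single bond, with a formal plus charge on N9 and a formal minus charge on O6. The right-hand side of each is one neutral molecule with a ring of five atoms, running N9, C8, C3, C4, O6 and closing back on N9. Two bonds form, C8-C3 and O6-C4; neither exists on the left-hand side. C8-N9 drops to a single bond, and C3-C4 drops to a single bond, so both double bonds are gone. The one changed group is the one on N9: ethyl in the ethyl member, phenyl in the phenyl member. On both sides it sits directly on N9, an atom whose bonds change.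

Right-hand side less left-hand side, taken between the separate, relaxed molecules of the two sides: that is either member's reaction energy; which member has the lower, that is the more negative, reaction energy is said only for differences above 1.0 kcal/mol; the same structures, optimised at B3LYP-D3(BJ)/def2-SVP, are used for both kinds of energy, and the harmonic frequencies come from that level; neither the level nor the medium changes: each number is a reaction energy at B3LYP-D3(BJ)/def2-SVP in the gas phase; each free energy is that of ideal gases at 1 atm and 298.15 K; two molecules end as one in both reactions: translation and rotation are given up for vibration, a loss of entropy that the free energy counts and the electronic energy does not.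

In electronic energy, -34.3 kcal/mol is computed as the reaction energy of the ethyl member, -39.9 kcal/mol as that of the phenyl member; the two differ by 5.6 kcal/mol, with the phenyl member the lower.

The ethyl member's reaction energy in free energy amounts to -16.8 kcal/mol, the phenyl member's to -21.7 kcal/mol: the phenyl member is lower in reaction energy by 4.9 kcal/mol.

The difference, the phenyl member's reaction energy less the ethyl member's, is what a formal exchange would cost or give: the phenyl member's reaction forwards together with the ethyl member's backwards.

The ethyl member's reaction energy shifts by +17.5 kcal/mol between electronic energy and free energy; the phenyl member's shifts by +18.2 kcal/mol; that takes the difference from -5.6 kcal/mol to -4.9 kcal/mol: a change of 0.7 kcal/mol.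

Within the class (286 counted pairs from 353 reactions), the median shift of a reaction energy is 17.5 kcal/mol in size, the median change of a difference 0.5 kcal/mol; eight in ten differences change by 1.0 kcal/mol or less; 195 pairs can be ranked in electronic energy, and in free energy the ranking is unchanged in 174, reversed in none and lost, as too close, in 21; this pair is part of that count.

For a pair of the class that was not counted, the difference in electronic energy is kept as the estimate in free energy, with 1.0 kcal/mol either way covering eight cases out of ten; the ranking is kept in 174 of 195 ranked pairs; for a single reaction energy the median shift is 17.5 kcal/mol, two times the difference's 0.5 kcal/mol or more; what is measured is the change of the kind of energy, not the error of the harmonic treatment.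

In this pair the difference changes by 0.7 kcal/mol, within the rule's 1.0 kcal/mol; the ranking is the same both times: the phenyl member lies lower in electronic energy and in free energy.

How often such an estimate holds was counted on some computed cases of the class; for further cases it may hold less often.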